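`C[S:9]CCCC#N.C1CC1[C:5](=[O:4])[O:3][OH:6]`

Notes for later. Reading off the drawing: S9 carries a methyl group and a chain that ends in the cyano group. On the other partner, C5 carries the cyclopropyl ring, the carbonyl oxygen O4 and the peroxide oxygen O3. O3 is bonded to O6, and O6 carries H6.

The step as drawn: `C[S:9]CCCC#N.C1CC1[C:5](=[O:4])[O:3][OH:6]>>C[S@:9](CCCC#N)=[O:6].C1CC1[C:5]([OH:4])=[O:3]`

Comparing the two sides, S9-O6 forms, H6-O4 forms, O6-H6 breaks and O6-O3 breaks. On the acid side, O3-C5 gains double-bond character and C5-O4 drops to a single bond.

As drawn, from left to right, this step is an oxidation of a sulfide or thiophene at sulfur by a peracid. The barrier is computed for the neutral sulfide and the neutral peracid in the gas phase, so it gives no rate, and this step alone does not show how a sulfide compares with its sulfoxide.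

The forecaster reasoned that the sulfur lone pair should attack O6. With that attack O6-O3 should break, and H6 should be relayed to O4. The forecaster thought that the sulfur should stay a good nucleophile, with the cyano group pulling only weakly through the chain. The forecaster judged that the cyclopropyl ring should weaken the acid as an oxidant only slightly. Both points should bear on the height of the barrier. The forecaster argued that S9-O6 should form before O6-H6 breaks, since H6 would cross only once the oxygen-oxygen distance had opened. The step should be strongly exothermic, so the transition state should be early. The forecaster pictured a single transition state and one stage.

Now the path. What follows is electronic energy at B3LYP-D3(BJ)/def2-SVP in the gas phase, with each barrier counted from the complex of the two partners, wherever nothing else is named. The charges are IAO charges and the bond orders are of Wiberg's kind, in the IAO basis.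

The bonds to watch are S9-O6 and O6-O3, with H6 between O6 and O4: once 3% of the stretch of the path in which the bonds change lies behind, the electronic energy at B3LYP-D3(BJ)/def2-SVP in the gas phase has come to 7.0 kcal/mol above the complex of the two partners; S9-O6 measures 2.52 Å (bond order 0.10), H6-O4 measures 1.79 Å (0.09), O6-H6 measures 0.99 Å (0.75), O6-O3 measures 1.50 Å (0.87).

Where does the transition state lie? The transition state comes at 38% of the stretch of the path in which the bonds change. The blind forecast that the transition state would be early holds: judged by how far the bond changes have come at the transition state, 26% on average (under 40% early, over 60% late), the transition state is early; the per cent of the stretch says where it lies on the way, which is another measure.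

At that saddle point, take O6-H6 as the reference: at the transition state, O6-H6 is less advanced than S9-O6, and at the transition state, O6-O3 is further along than O6-H6.

How high is it? The calculation gives a 20.7 kcal/mol barrier at ωB97M-V/def2-TZVP//B3LYP-D3(BJ)/def2-SVP in the gas phase, in electronic energy, above the complex of the two partners. Beside it stands a 12.1 kcal/mol barrier at B3LYP-D3(BJ)/def2-SVP in the gas phase, in electronic energy, above the complex of the two partners. The blind forecast of 12.0 kcal/mol for the barrier in electronic energy above the complex of the two partners at B3LYP-D3(BJ)/def2-SVP in the gas phase came out 0.1 kcal/mol too low, which counts as a hit.

Do the bonds change all at once or one after the other? The blind forecast that S9-O6 would change before O6-H6 along the path holds: along the path S9-O6 changes before O6-H6. For O6-O3 and S9-O6 on their own, O6-O3 reaches half of its change at 40% of the stretch of the path in which the bonds change, and S9-O6 reaches half of its change at 50% of that stretch. The proton bonds are H6-O4 and O6-H6: along the path H6-O4 and O6-H6 change together. Their marks on the stretch: O6-H6 reaches half of its change at 90% of the stretch of the path in which the bonds change, and H6-O4 reaches half of its change at 89% of that stretch. Setting the heavy-atom bonds against the proton bonds, along the path O6-O3 changes before O6-H6, and along the path S9-O6 changes before H6-O4.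

How many stages are there? The blind forecast that the path would run in one stage holds: the path runs in one stage.

Back to O6-O3 and H6-O4: once 75% of the stretch of the path in which the bonds change lies behind, the electronic energy at B3LYP-D3(BJ)/def2-SVP in the gas phase has come to 4.2 kcal/mol above the complex of the two partners; S9-O6 measures 1.79 Å (bond order 0.84), H6-O4 measures 1.56 Å (0.23), O6-H6 measures 1.07 Å (0.63), O6-O3 measures 2.17 Å (0.15).

The path goes on beyond the point at 75% of that stretch: the energy there is still 47.0 kcal/mol above the minimum at the product end of the path. The step has a reaction energy of -42.8 kcal/mol at B3LYP-D3(BJ)/def2-SVP in the gas phase, in electronic energy, between the minima at the two ends of the path. The def2-SVP basis is too small for the bonds of oxidised sulfur. B3LYP-D3(BJ)/def2-SVP puts this step's reaction energy too high: on the same geometries ωB97M-V/def2-TZVP gives -52.2 kcal/mol.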